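Take the forecaster's seat for a moment. You have the structures in front of you, you are told which bonds change, and you know the level and the medium. You have no energy, no length and no charge from the calculation. Here is what the forecaster saw: `C[C:2]1=[C:1](Cl)[C@@H:3]2CC[C@H:8]1[C:4]2=[O:9]>>C[C:2]1=[CH:8]CC[CH:3]=[C:1]1Cl.[C-:4]#[O+:9]`. The step drawn here, read from left to right, is a cheletropic loss of carbon monoxide from a cyclic ketone to a diene.

Read the drawing with me. Which atom sits at the centre of the action? It is C4, the carbonyl carbon, which carries O9 and forms a one-atom bridge between C3 and C8. Around that bridge runs a six-membered ring of C3, C1, C2, C8 and two methylene carbons. C1 bears the chlorine, C2 bears the methyl group, and C1-C2 is the double bond of the ring. Two bonds break, C3-C4 and C8-C4. C3-C1 rises to a double bond, C2-C8 rises to a double bond, and C1-C2 drops to a single bond. The products are the diene `CC1=CCCC=C1Cl` and carbon monoxide, `[C-]#[O+]`.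

What did the forecaster make of this? The forecaster reasoned that this framework would make the loss of carbon monoxide less favourable than in a related bridged ketone, and it arrived at a figure for the barrier from that comparison. Next came the two bridge bonds. The forecaster reasoned that a double bond developing at the chlorine-bearing C1 would be somewhat stabilised. It inferred that C3-C4 should therefore stretch somewhat further than C8-C4. And the position of the transition state? The forecaster assumed that the product side would lie strongly downhill. It reasoned that a strong carbon-carbon bond would have to give way before the triple bond of carbon monoxide could develop, and it concluded that the transition state should be central.

Now to the calculation, and the height of the climb comes up straight away. Barriers are counted from the reactant at its lowest located minimum; unless something else is named they are given in electronic energy, in the gas phase, at ωB97M-V/def2-TZVP//B3LYP-D3(BJ)/def2-SVP. For this step the calculation gives a barrier of 38.5 kcal/mol in electronic energy above the reactant at its lowest located minimum at ωB97M-V/def2-TZVP//B3LYP-D3(BJ)/def2-SVP in the gas phase. The blind forecast of 36.0 kcal/mol for the barrier in electronic energy above the reactant at its lowest located minimum at ωB97M-V/def2-TZVP//B3LYP-D3(BJ)/def2-SVP in the gas phase was 2.5 kcal/mol too low.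

What does the saddle point look like? The optimised structure has a single imaginary frequency of 487i cm-1. Take the bridge bonds one at a time. The path opens with a C3-C4 distance of 1.55 Å at the reactant end of the path and arrives at a C3-C4 distance of 2.09 Å at the transition state. The forecast of 2.10 Å for C3-C4 was 0.01 Å too long, which counts as a hit. Now the other bridge bond, which opens with a C8-C4 distance of 1.54 Å at the reactant end of the path and arrives at a C8-C4 distance of 2.10 Å at the transition state. The forecast of 2.02 Å for C8-C4 was 0.08 Å too short, which counts as a hit. Set the two side by side: C3-C4 at the transition state, 2.09 Å, and C8-C4, 2.10 Å, are about the same.

Distances tell you only part of the story, so turn to the electrons. The bond orders are of Wiberg's kind, in the IAO basis and the charges are IAO charges, at B3LYP-D3(BJ)/def2-SVP. What is left of the bridge bonds at the saddle point? The bond order of C3-C4 at the transition state, 0.40, and that of C8-C4, 0.40, are about the same. And the ring around them? There you read a bond order of 1.36 for C3-C1 at the transition state, a bond order of 1.36 for C2-C8 and a bond order of 1.35 for C1-C2. The departing carbonyl group shows a bond order of 2.22 for C4-O9.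

How does the charge move on the bridge carbon? The calculation places 0.40 e on C4 at the reactant end of the path and 0.19 e on C4 at the transition state. At one bridgehead you find -0.17 e on C3 at the reactant end of the path and -0.13 e on C3 at the transition state. At the other you find -0.16 e on C8 at the reactant end of the path and -0.12 e on C8 at the transition state.

What moves in the imaginary mode? Of the stretching of the two breaking bonds in the imaginary mode, C3-C4 makes up 51%. Trace the whole path and you see that along the path C8-C4 and C3-C4 change together, and along the path the bonds change in one stage.

One question remains: how far have the breaking bonds come? C3-C4 has made 56% of its change in bond order at the transition state, and C8-C4 has made 57% of its change in bond order. C8-C4 and C3-C4 are about equally far along at the transition state. On average the two breaking bonds stand at 56% of their change in bond order at the transition state. The blind forecast that the transition state would be central holds: this is a central transition state.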